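`O=[S:6]1(=O)[CH2:2][CH:4]=[C:7](C(F)(F)F)[C@@H:5]1c1ccccc1`

Notes to self on this one, structures first. The reactant ring is five-membered. S6 carries two oxygens and is bonded to C2 and C5. C5 bears the phenyl group and stands next to C7, which bears the trifluoromethyl group. C2 is a bare methylene next to C4. C4-C7 is the ring double bond.

As drawn: `O=[S:6]1(=O)[CH2:2][CH:4]=[C:7](C(F)(F)F)[C@@H:5]1c1ccccc1>>O=[S:6]=O.FC(F)(F)/[C:7]([CH:4]=[CH2:2])=[CH:5]/c1ccccc1`

As drawn, from left to right, this step is a cheletropic loss of sulfur dioxide from a 3-sulfolene to a diene.

From the drawing, C2-S6 breaks and C5-S6 breaks. C2-C4 rises to a double bond, C7-C5 rises to a double bond, and C4-C7 drops to a single bond.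

The forecaster argued that the two breaking bonds would differ. The forecaster reasoned that radical character growing at C5 would spread into the phenyl ring and the forming diene, so C5-S6 should break first and C2-S6 should lag. The forecaster pictured a path in two stages, C5-S6 lengthening in the first and C2-S6 letting go in the second. The forecaster assumed an electronic energy change that would be uphill, so the transition state should come late. The forecaster expected the phenyl group to lower the barrier by stabilizing the partly broken benzylic bond. The trifluoromethyl group on C7 should have a smaller effect.

Now to the calculation. What follows is electronic energy at B3LYP-D3(BJ)/def2-SVP in the gas phase wherever nothing else is named, with each barrier counted from the minimum at the reactant end of the path. Charges are IAO charges and bond orders are Wiberg bond orders in the IAO basis.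

On the two bonds at S6, 25% into the stretch of the path in which the bonds change, the electronic energy at B3LYP-D3(BJ)/def2-SVP in the gas phase stands at 12.2 kcal/mol above the minimum at the reactant end of the path; C2-S6 is 1.95 Å long (bond order 0.65), C5-S6 is 2.16 Å long (0.50).

Where does the transition state lie? The transition state comes at 53% of the stretch of the path in which the bonds change. The blind forecast that the transition state would be late does not hold: judged by how far the bond changes have come, the transition state is central.

How high is it? The calculation gives a 19.6 kcal/mol barrier in electronic energy above the minimum at the reactant end of the path at B3LYP-D3(BJ)/def2-SVP in the gas phase. Beside it stands a 34.4 kcal/mol barrier in electronic energy above the minimum at the reactant end of the path at ωB97M-V/def2-TZVP//B3LYP-D3(BJ)/def2-SVP in the gas phase. The blind forecast of 31.0 kcal/mol for the barrier in electronic energy above the minimum at the reactant end of the path at B3LYP-D3(BJ)/def2-SVP in the gas phase came out 11.4 kcal/mol too high.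

Where along the path does each bond at S6 reach the middle of its change? C5-S6 reaches half of its change at 41% of the stretch of the path in which the bonds change; C2-S6 reaches half of its change at 52% of that stretch. On the sequence, the blind forecast that C5-S6 would change before C2-S6 along the path has the numbers leaning its way: they put C5-S6 ahead, though not by enough on every measure for a firm call. As for the shape of the profile, the forecast that the path would run in two stages does not hold: the path runs in one stage.

For C2-S6 and C5-S6 once more, 75% into the stretch of the path in which the bonds change, the electronic energy at B3LYP-D3(BJ)/def2-SVP in the gas phase stands at 15.8 kcal/mol above the minimum at the reactant end of the path; C2-S6 is 2.56 Å long (bond order 0.15), C5-S6 is 2.70 Å long (0.10).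

At 75% of that stretch the path is not yet at its end: the energy there lies 15.5 kcal/mol above the minimum at the product end of the path. The step carries a reaction energy of 0.3 kcal/mol in electronic energy between the minima at the two ends of the path at B3LYP-D3(BJ)/def2-SVP in the gas phase. This step's reaction energy is better taken from ωB97M-V/def2-TZVP, which on the same geometries gives +12.4 kcal/mol.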